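`C[O:9][C:8](N)(N)[CH2:1][NH2:6]`

The bonds to be made and broken are those at C1, C8, N6 and O9 in `C[O:9][C:8](N)(N)[CH2:1][NH2:6]>>C[O:9][CH2:1][C:8](N)(N)[NH2:6]`. The steps of one class all share one pattern of changing bonds between the same elements; in this step a carbon-nitrogen bond forms, a carbon-oxygen bond forms, a carbon-nitrogen bond breaks and a carbon-oxygen bond breaks; the members are steps that start from one molecule, taken from two public data sets and computed anew. Of a structure only the changing bonds, and which of them have an atom in common, decide on membership; 10 non-hydrogen atoms is the largest member's size. C8-N6 and C1-O9 have to form. C8-O9 and C1-N6 have to break. Each of C1, C8, N6 and O9 takes part in two of these four bonds, one forming and one breaking. The reactant is an open chain with no ring and no formal charge. C8 carries four groups: the methoxy oxygen O9, two amino groups that bear no labels, and the methylene carbon C1. C1 has two hydrogens and, besides C8, the amino nitrogen N6, which has two hydrogens of its own. O9 has a methyl group as its second neighbour, beside C8. At the saddle point the reacting atoms C1, C8, N6 and O9 form a ring of four atoms. The new bonds in the product are C8-N6 and C1-O9: C8 now bears three amino groups, and C1 now bears the methoxy group. Barriers from the minimum at the reactant end of the path, in electronic energy, in the gas phase, on geometries optimised at B3LYP-D3(BJ)/def2-SVP. 85.4 kcal/mol at M06-2X/def2-TZVP, 83.1 kcal/mol at ωB97M-V/def2-TZVP: this step's barrier moves by -2.3 kcal/mol between the two. Of its class 107 steps are computed alike: for them that move has a median of -2.1 kcal/mol, and eight of ten lie between -3.6 kcal/mol and -0.8 kcal/mol: this step lies inside that span. For a next step of this class computed alike, add the class's median to its barrier at M06-2X/def2-TZVP and allow 1.5 kcal/mol either way for the barrier at ωB97M-V/def2-TZVP: of the steps counted, eight of ten or more bear that out. Left as it stands, this step's 85.4 kcal/mol at M06-2X/def2-TZVP lies 2.3 kcal/mol from its barrier at ωB97M-V/def2-TZVP; the sum with the median, 83.3 kcal/mol, is 0.2 kcal/mol off, within the allowance. This step is one of the 107 steps counted.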